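A: In `C1CC1[NH2+:3][BH3-:4].C/[N:2]=[CH:6]/c1ccoc1>>C1CC1[NH:3][BH2:4].C[NH:2][CH2:6]c1ccoc1`, which bonds change, and how does the path run?

B: Begin with the bonds that have to be made and broken. H3-N2 and H4-C6 form, while H3-N3 and B4-H4 break. Let us take it slowly; the labels do the work. Now read the left side of the drawing atom by atom, since we need to see which atoms carry which hydrogens. The amine borane has a three-membered carbon ring on its nitrogen. That nitrogen is N3: it bears a formal positive charge and holds H3. Its neighbour B4 bears a formal negative charge and holds H4 among three hydrogens. The imine has a methyl group on N2 and a furan ring on C6, and C6-N2 is drawn as a double bond. So H3 passes from N3 to N2, and H4 passes from B4 to C6. C6-N2 drops to a single bond. H3 and H4 sit on neighbouring atoms on the left, and on the right they sit on neighbouring atoms again. As drawn, from left to right, this step is a transfer of two hydrogens from an amine borane to an imine.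

Let us walk the path from the reactant end, with our eyes on H3-N2, H4-C6, H3-N3 and B4-H4. For the energies, unless something else is named, barriers are counted from the complex of the two partners and given in electronic energy, in the gas phase, at B3LYP-D3(BJ)/def2-SVP. For the bonds, the bond orders are of Wiberg's kind, in the IAO basis.

Watch H3 and H4 as we go. 26% into the stretch of the path in which the bonds change, the electronic energy at B3LYP-D3(BJ)/def2-SVP in the gas phase stands at 14.2 kcal/mol above the complex of the two partners; H3-N2 is 1.56 Å long (bond order 0.19), H4-C6 is 1.90 Å long (0.09), H3-N3 is 1.07 Å long (0.70), B4-H4 is 1.23 Å long (0.86).

Where does the transition state lie? The transition state is reached at 45% of the stretch of the path in which the bonds change. How high is that saddle point? The calculation puts the climb at a 20.7 kcal/mol barrier in electronic energy above the complex of the two partners at B3LYP-D3(BJ)/def2-SVP in the gas phase. Beside it stands a 24.7 kcal/mol barrier in electronic energy above the complex of the two partners at ωB97M-V/def2-TZVP//B3LYP-D3(BJ)/def2-SVP in the gas phase. Is this transition state early or late? Early or late is judged here by the bond orders: on average the four forming and breaking bonds have come 39% of their way at the transition state (early under 40%, late over 60%), which makes it early; the place on the way, in per cent of the stretch, is a second measure. Around H3, at the transition state, H3-N3 and H3-N2 are about equally far along. Around H4, at the transition state, B4-H4 and H4-C6 are about equally far along. The path has a single stage.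

Now turn to H3-N2, H4-C6, H3-N3 and B4-H4 once more. 95% into the stretch of the path in which the bonds change, the electronic energy at B3LYP-D3(BJ)/def2-SVP in the gas phase stands at 7.6 kcal/mol below the complex of the two partners; H3-N2 is 1.02 Å long (bond order 0.87), H4-C6 is 1.12 Å long (0.85), H3-N3 is 1.97 Å long (0.04), B4-H4 is 1.91 Å long (0.07). Note that the point at 95% of that stretch is not the path's end: its energy stands 10.4 kcal/mol above the minimum at the product end of the path. The calculation gives a reaction energy that comes to -18.0 kcal/mol in electronic energy between the minima at the two ends of the path at B3LYP-D3(BJ)/def2-SVP in the gas phase.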